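Let me start with what the two paths share. Both begin from the same pair of molecules, `C[CH:1]=[C:5]=O` and `FC(F)[CH:8]=[O:9]`. I read the labelled change off the drawing: `C[CH:1]=[C:5]=O.FC(F)[CH:8]=[O:9]>>C[C@@H:1]1[C:5](=O)[O:9][C@H:8]1C(F)F`. Two bonds form, C1-C8 and C5-O9. Each one joins an atom of one molecule to an atom of the other. C1-C5 drops to a single bond. C8-O9 drops to a single bond as well. The product is a lactone with a four-membered ring. C1 keeps its methyl group and C8 keeps its difluoromethyl group. C5 becomes the carbonyl carbon of the lactone, and O9 becomes the ring oxygen.

The bonds are the same on both paths. The fork lies in the name of the product. One path ends at the trans lactone, `C[C@@H:1]1[C:5](=O)[O:9][C@H:8]1C(F)F`. The other ends at the cis lactone, `C[C@@H:1]1[C:5](=O)[O:9][C@@H:8]1C(F)F`. The two product strings differ at C8 alone.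

I now have three open questions. How long are the two new bonds at each saddle point? How high is each barrier from the shared start? What differs between the two transition states?

I settle my terms for the structures: the bond orders are of Wiberg's kind, in the IAO basis and the charges are IAO charges, at B3LYP-D3(BJ)/def2-SVP. I take the trans lactone path now. Its optimised saddle point has C1-C8 at 2.09 Å and C5-O9 at 2.03 Å at the transition state of the trans lactone path. Now I turn to the cis lactone path. Its saddle point has C1-C8 at 2.15 Å and C5-O9 at 1.99 Å at the transition state of the cis lactone path. As for how far each structure has come, the transition state is early in both paths.

Now I need the energies. The level is ωB97M-V/def2-TZVP//B3LYP-D3(BJ)/def2-SVP in the gas phase and the energies are given in electronic energy, unless something else is named; a barrier is counted from the separated molecules. I set the two barriers side by side. The barrier in electronic energy above the separated molecules at ωB97M-V/def2-TZVP//B3LYP-D3(BJ)/def2-SVP in the gas phase on the trans lactone path, 20.4 kcal/mol, and that on the cis lactone path, 20.6 kcal/mol, are about the same. What is the gap? The barrier in electronic energy above the separated molecules at ωB97M-V/def2-TZVP//B3LYP-D3(BJ)/def2-SVP in the gas phase of the cis lactone path and that of the trans lactone path lie 0.2 kcal/mol apart, which counts as about the same. On the verdict, the trans lactone path and the cis lactone path lie too close to name a winner.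

What sets the two transition states apart? I go through them one feature at a time. I return to C1-C8. C1-C8 at the transition state of the cis lactone path, 2.15 Å, is longer than that bond at the transition state of the trans lactone path, 2.09 Å. Now I check C5-O9. C5-O9 at the transition state of the cis lactone path, 1.99 Å, is shorter than that bond at the transition state of the trans lactone path, 2.03 Å. O9 is the atom to ask about next. The charge on O9 at the transition state of the cis lactone path, -0.46 e, is more positive than that at the transition state of the trans lactone path, -0.49 e. For the carbons, the two paths are about the same in the charge on C1, the charge on C5 and the charge on C8, all at the transition state.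

What about the two products? The reaction energy in electronic energy between the separate, relaxed molecules of the two sides at ωB97M-V/def2-TZVP//B3LYP-D3(BJ)/def2-SVP in the gas phase on the cis lactone path, -38.1 kcal/mol, is higher than that on the trans lactone path, -39.7 kcal/mol. I look at the two barriers once again. The barrier in electronic energy above the separated molecules at B3LYP-D3(BJ)/def2-SVP in the gas phase on the trans lactone path, 17.6 kcal/mol, and that on the cis lactone path, 17.1 kcal/mol, are about the same.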